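`COC(OC)[C@@H:4]1[O:8][C:5](=O)[C:1]1(C)C`

Let me look at what is drawn. C4 carries one hydrogen and a dimethoxymethyl group. C1 carries two methyl groups. C5 carries a carbonyl oxygen. O8 is bonded to C4 and to C5, and C1 is bonded to C4 and to C5. The ring as drawn has four atoms. That is what I have to work with.

I write the step down. The step is `COC(OC)[C@@H:4]1[O:8][C:5](=O)[C:1]1(C)C>>COC(OC)[CH:4]=[O:8].C[C:1](C)=[C:5]=O`.

The step drawn here, read from left to right, is a [2+2] cycloreversion of a beta-lactone to a ketene and a carbonyl compound.

Now I read the bonds off the two sides. Two bonds break: C1-C4 and O8-C5. The other two ring bonds stay. C4-O8 rises to a double bond, the carbonyl of the aldehyde. C1-C5 rises to a double bond, in the ketene. So the ring comes apart into two molecules. The dimethoxymethyl group stays on C4 and leaves with the aldehyde. The two methyl groups stay on C1 and leave with the ketene. C5 keeps its oxygen.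

Next I set down what a forecaster made of these structures with no number in hand. The forecaster reasoned, mistakenly, that O8 would push lone-pair density into the C5 carbonyl as O8-C5 stretched; in fact that donation strengthens O8-C5 and fades as the bond stretches. The forecaster thought that C1-C4 would get little electronic help as a plain carbon-carbon bond. It concluded that O8-C5 would change before C1-C4. The forecaster argued that the dimethoxymethyl group on C4 should also help O8-C5 to open. The forecaster pictured a path in one stage with no intermediate. The forecaster reasoned that the step should cost energy, so the transition state should be late. It thought that the four-membered ring should pull the barrier down from that of a simple bond fission. It guessed a definite height for the barrier from that.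

Now I turn to the calculation and walk the path from the reactant end. I commit to a list of questions: where the atoms stand near the start, how many stages there are, where the top lies, how high it is, what the bonds look like beyond it, and what the whole step costs. One convention covers the energies. Energies are given in electronic energy at B3LYP-D3(BJ)/def2-SVP in the gas phase, unless something else is named, and a barrier is counted from the minimum at the reactant end of the path. One convention covers the bonds too. The bond orders are of Wiberg's kind, in the IAO basis.

What do the two breaking bonds look like near the start? At 1% of the stretch of the path in which the bonds change the electronic energy at B3LYP-D3(BJ)/def2-SVP in the gas phase is 14.6 kcal/mol above the minimum at the reactant end of the path, with C1-C4 at 1.59 Å (bond order 0.92), O8-C5 at 1.39 Å (0.98).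

How many stages does the path have? The blind forecast that the path would run in one stage holds: the path has a single stage.

Where is the top? The transition state lies at 66% of the stretch of the path in which the bonds change. The blind forecast that the transition state would be late holds: judged by how far the bond changes have come, the transition state is late.

How high is the top? The calculation gives a 57.3 kcal/mol barrier in electronic energy above the minimum at the reactant end of the path at B3LYP-D3(BJ)/def2-SVP in the gas phase. Right beside it stands a 61.4 kcal/mol barrier in electronic energy above the minimum at the reactant end of the path at ωB97M-V/def2-TZVP//B3LYP-D3(BJ)/def2-SVP in the gas phase. On the height of the top, the blind forecast of 40.0 kcal/mol for the barrier in electronic energy above the minimum at the reactant end of the path at B3LYP-D3(BJ)/def2-SVP in the gas phase came out 17.3 kcal/mol too low.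

Now the two breaking bonds again. As for the sequence, the blind forecast that O8-C5 would change before C1-C4 along the path has the numbers leaning its way: beyond the top they put O8-C5 ahead, though not by enough on every measure for a firm call.

I move on along the path and read the same two bonds beyond the top. At 75% of the stretch of the path in which the bonds change the electronic energy at B3LYP-D3(BJ)/def2-SVP in the gas phase is 55.5 kcal/mol above the minimum at the reactant end of the path, with C1-C4 at 2.19 Å (bond order 0.24), O8-C5 at 2.15 Å (0.15).

At 75% of that stretch the path is not yet at its end: the energy there lies 25.2 kcal/mol above the minimum at the product end of the path. The calculation finds a reaction energy of 30.3 kcal/mol in electronic energy between the minima at the two ends of the path at B3LYP-D3(BJ)/def2-SVP in the gas phase.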